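`CC(C)/[CH:7]=[S+:3]/[O-:4].C/[CH:5]=[CH:9]/c1ccoc1>>CC(C)[C@@H:7]1[S:3][O:4][C@@H:5](C)[C@@H:9]1c1ccoc1`

`CC(C)/[CH:7]=[S+:3]/[O-:4].C/[CH:5]=[CH:9]/C(F)(F)F>>CC(C)[C@H:7]1[S:3][O:4][C@H:5](C)[C@H:9]1C(F)(F)F`

The two reactions shown share their class: either one, taken from left to right as drawn, is a 1,3-dipolar cycloaddition of a sulfine (a thiocarbonyl oxide) to an alkene.

Both reactions start from the same sulfine: an isopropyl group on C7, and C7 double-bonded to S3, which carries a positive charge and holds O4, which carries a negative one. Its partner in both is an alkene with a double bond between C5 and C9 and a methyl group on C5. On the right-hand side of each reaction stands one molecule, a ring of five atoms running C7, S3, O4, C5, C9 and back to C7, with the formal charges gone. The ring has two bonds that the left-hand side lacks: C7-C9, a new carbon-carbon bond, and O4-C5, a new carbon-oxygen bond. The two double bonds are gone: C7-S3 drops to a single bond, and C9-C5 drops to a single bond. One group separates the two reactions, the one on C9. In the 3-furyl member it is the 3-furyl group, joined through a ring carbon; in the trifluoromethyl member it is the trifluoromethyl group. On the left-hand side it sits on an alkene carbon, on the right-hand side on a ring carbon, and on both sides directly on an atom whose bonds change.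

The structures of reactants and products were optimised once, at B3LYP-D3(BJ)/def2-SVP, and both levels use them; the reaction energies compared are electronic ones, for the gas phase; two reaction energies within 1.0 kcal/mol of each other are too close to call; otherwise the more negative one is named as the lower; right-hand side less left-hand side, taken between the separate, relaxed molecules of the two sides: that is either member's reaction energy.

At B3LYP/def2-SVP the reaction energy of the 3-furyl member is -30.3 kcal/mol and that of the trifluoromethyl member -32.2 kcal/mol; the two differ by 1.9 kcal/mol, with the trifluoromethyl member the lower.

At B3LYP-D3(BJ)/def2-SVP the 3-furyl member shows a reaction energy of -42.6 kcal/mol, the trifluoromethyl member one of -42.0 kcal/mol; the two differ by 0.6 kcal/mol: too close to call.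

The trifluoromethyl member's reaction energy less the 3-furyl member's equals the energy of an exchange on paper, in which the trifluoromethyl member's reaction runs forwards and the 3-furyl member's backwards.

From B3LYP/def2-SVP to B3LYP-D3(BJ)/def2-SVP, -12.3 kcal/mol is the shift of the 3-furyl member's reaction energy and -9.8 kcal/mol that of the trifluoromethyl member's; the difference reads -1.9 kcal/mol at B3LYP/def2-SVP and +0.6 kcal/mol at B3LYP-D3(BJ)/def2-SVP and so changes by 2.5 kcal/mol.

For this class the count runs over 480 pairs, which draw on 376 reactions: this change of level shifts a reaction energy by 9.4 kcal/mol and the difference within a pair by 0.5 kcal/mol, median sizes; in eight pairs out of ten the difference changes by at most 1.2 kcal/mol; a lower member is named at B3LYP/def2-SVP in 372 pairs; at B3LYP-D3(BJ)/def2-SVP that member stays lower in 347, gives way in none, and the call is too close in 25; this pair is part of that count.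

If a further pair from the class is to be judged, estimate the difference at B3LYP-D3(BJ)/def2-SVP by the one at B3LYP/def2-SVP; eight times out of ten the two lie within 1.2 kcal/mol; of the 372 ranked pairs the ranking survives in 347; for a single reaction energy the median shift is 9.4 kcal/mol, two times the difference's 0.5 kcal/mol or more; the counts compare one setting with the other and give no verdict on either level.

The rule, applied to this pair, misses by 2.5 kcal/mol, outside the 1.2 kcal/mol allowed; the ranking that can be given at B3LYP/def2-SVP, with the trifluoromethyl member lower, is too close to call at B3LYP-D3(BJ)/def2-SVP.

How often such an estimate holds was counted on some computed cases of the class; for further cases it may hold less often.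

Oxidised sulfur needs a larger basis than def2-SVP. B3LYP-D3(BJ)/def2-SVP puts the reaction energies too low: on the same geometries ωB97M-V/def2-TZVP gives -35.0 kcal/mol for the 3-furyl member and -32.3 kcal/mol for the trifluoromethyl member. By those values the 3-furyl member has the lower reaction energy.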